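`COC/[CH:9]=[CH:8]/[CH:2]=[CH:4]/C.FC(F)[CH:5]=[O:7]`

C9 of the diene `C/[CH:4]=[CH:2]/[CH:8]=[CH:9]/COC` bears a methoxymethyl group, and C4 at its other end bears a methyl group; C5 of the aldehyde `O=CC(F)F` carries a difluoromethyl group. The step as drawn is `COC/[CH:9]=[CH:8]/[CH:2]=[CH:4]/C.FC(F)[CH:5]=[O:7]>>COC[C@H:9]1[CH:8]=[CH:2][C@@H:4](C)[O:7][C@@H:5]1C(F)F`. The bonds C9-C5 and C4-O7 form and close a six-membered ring that contains O7. C5-O7, C9-C8 and C2-C4 each drop to a single bond, and C8-C2 rises to a double bond. The step drawn here, read from left to right, is a hetero-Diels-Alder reaction of a diene with a heterodienophile.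

The forecaster reasoned that the difluoromethyl group would make this carbonyl a much better partner than a plain aldehyde. It expected the groups on the two diene ends to add some cost to the barrier. The forecaster reasoned that two pi bonds would give way to two sigma bonds, one of them a strong carbon-oxygen bond. It expected the lost conjugation of the diene and the closing of the ring to temper that gain.

Unless something else is named, an energy here is an electronic energy at ωB97M-V/def2-TZVP on geometries from B3LYP-D3(BJ)/def2-SVP in the gas phase and a barrier is counted from the separated molecules. The exo transition state, whose reacting atoms form a ring of six, has a 17.1 kcal/mol barrier in electronic energy above the separated molecules at ωB97M-V/def2-TZVP//B3LYP-D3(BJ)/def2-SVP in the gas phase. The blind forecast of 22.0 kcal/mol for the barrier in electronic energy above the separated molecules at ωB97M-V/def2-TZVP//B3LYP-D3(BJ)/def2-SVP in the gas phase turned out 4.9 kcal/mol too high.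

Zero-point energy comes next, with a 19.5 kcal/mol barrier in electronic energy with zero-point energy above the separated molecules at ωB97M-V/def2-TZVP//B3LYP-D3(BJ)/def2-SVP in the gas phase. Enthalpy then gives an 18.4 kcal/mol barrier in enthalpy above the separated molecules at ωB97M-V/def2-TZVP//B3LYP-D3(BJ)/def2-SVP in the gas phase. The free energy of activation is the difference in Gibbs free energy between the transition state and the reactants, the quantity that enters the rate constant in transition-state theory. The calculation yields a 33.6 kcal/mol barrier in free energy (harmonic, 1 atm) above the separated molecules at ωB97M-V/def2-TZVP//B3LYP-D3(BJ)/def2-SVP in the gas phase. Another treatment of the vibrations leads to a 34.0 kcal/mol barrier in free energy (low modes after Grimme, 1 atm) above the separated molecules at ωB97M-V/def2-TZVP//B3LYP-D3(BJ)/def2-SVP in the gas phase. The other standard state brings a 31.7 kcal/mol barrier in free energy (harmonic, 1 M) above the separated molecules at ωB97M-V/def2-TZVP//B3LYP-D3(BJ)/def2-SVP in the gas phase. Both changes at once bring a 32.1 kcal/mol barrier in free energy (low modes after Grimme, 1 M) above the separated molecules at ωB97M-V/def2-TZVP//B3LYP-D3(BJ)/def2-SVP in the gas phase.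

Turning to the method, one set of structures, the saddle point and the minima on both sides as optimised at B3LYP-D3(BJ)/def2-SVP, gives a barrier in electronic energy above the separated molecules in the gas phase of 9.2 kcal/mol at B3LYP-D3(BJ)/def2-SVP, 15.6 kcal/mol at B3LYP-D3(BJ)/def2-TZVP, 8.1 kcal/mol at PBE0-D3(BJ)/def2-SVP, 16.9 kcal/mol at ωB97X-D/6-311+G(d,p) and 17.1 kcal/mol at ωB97M-V/def2-TZVP. Against the level of the geometries, from B3LYP-D3(BJ)/def2-SVP to B3LYP-D3(BJ)/def2-TZVP//B3LYP-D3(BJ)/def2-SVP the barrier, counted from the separated molecules, rises by 6.4 kcal/mol; both barriers are in electronic energy in the gas phase. Similarly, from B3LYP-D3(BJ)/def2-SVP to PBE0-D3(BJ)/def2-SVP//B3LYP-D3(BJ)/def2-SVP the barrier, counted from the separated molecules, falls by 1.1 kcal/mol; both barriers are in electronic energy in the gas phase. From B3LYP-D3(BJ)/def2-SVP to ωB97X-D/6-311+G(d,p)//B3LYP-D3(BJ)/def2-SVP the barrier, counted from the separated molecules, rises by 7.7 kcal/mol; both barriers are in electronic energy in the gas phase.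

Continuum media come last. At B3LYP-D3(BJ)/def2-SVP, in electronic energy, a conductor-like polarizable continuum model of acetonitrile in place of the gas phase raises the barrier, counted from the separated molecules, by 1.6 kcal/mol. At B3LYP-D3(BJ)/def2-SVP, in electronic energy, the SMD (solvation model based on density) continuum model of acetonitrile in place of the gas phase raises the barrier, counted from the separated molecules, by 2.3 kcal/mol. At B3LYP-D3(BJ)/def2-SVP, in electronic energy, a conductor-like polarizable continuum model of toluene in place of the gas phase moves the barrier, counted from the separated molecules, by 0.9 kcal/mol: the two values count as about the same. At B3LYP-D3(BJ)/def2-SVP, in electronic energy, the SMD (solvation model based on density) continuum model of toluene in place of the gas phase raises the barrier, counted from the separated molecules, by 1.7 kcal/mol.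

The path ends with a reaction energy of -28.7 kcal/mol in electronic energy between the minima at the two ends of the path at ωB97M-V/def2-TZVP//B3LYP-D3(BJ)/def2-SVP in the gas phase. The whole step has a reaction energy of -34.6 kcal/mol in electronic energy between the separate, relaxed molecules of the two sides at ωB97M-V/def2-TZVP//B3LYP-D3(BJ)/def2-SVP in the gas phase. The blind forecast of -18.0 kcal/mol for the reaction energy in electronic energy between the separate, relaxed molecules of the two sides at ωB97M-V/def2-TZVP//B3LYP-D3(BJ)/def2-SVP in the gas phase turned out 16.6 kcal/mol too high.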